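How far apart do two calculations put the barrier of the step `c1ccc(-[c:8]2[n:9][n:7][n:4](-c3cccnc3)[n:1]2)cc1>>c1ccc([C:8]#[N+:1][N-:4]c2cccnc2)cc1.[N:9]#[N:7]`, does this step go with its class, and what allowance does that leave for a next step of the class?

A phenyl ring sits on C8, and a pyridine ring sits on N4, bound through a ring carbon that stands two bonds from the pyridine nitrogen. N1, N7 and N9 carry no substituent. The step drawn here, read from left to right, is a loss of dinitrogen from a 2,5-disubstituted tetrazole to a nitrile imine.

The reactant `c1ccc(-[c:8]2[n:9][n:7][n:4](-c3cccnc3)[n:1]2)cc1` holds a five-membered ring of one carbon and four nitrogens, closed in the sequence C8, N9, N7, N4, N1 and back to C8. C8 thus stands between N1 and N9, and N4 stands between N1 and N7. N1 links the two substituted ring atoms, while N7 and N9 form the adjacent pair on the other side of the ring. The step has one reactant and two products.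

Two ring bonds break: C8-N9 and N4-N7. These two breaks open the ring and release N7 and N9 as a pair, which leave as `[N:9]#[N:7]`, where N7-N9 is a triple bond. N1 keeps both of its neighbours, C8 and N4, and both substituents keep their bonds to the atoms that carry them. The remaining fragment `[C:8](#[N+:1][N-:4]c1cccnc1)c1ccccc1` is an open chain in which C8-N1 is a triple bond, N1 carries a formal positive charge, and N4 carries a formal negative charge beside the pyridine ring.

The geometries come from B3LYP-D3(BJ)/def2-SVP; the barriers, electronic energies in the gas phase, count from the reactant at its lowest located minimum. This step's barrier reads 37.1 kcal/mol at B3LYP/def2-SVP and 37.1 kcal/mol at B3LYP-D3(BJ)/def2-SVP, a move by 0.0 kcal/mol. Over 125 steps of the class, computed alike, that change has a median of 0.0 kcal/mol; its middle eight tenths run from -0.5 kcal/mol to +0.2 kcal/mol: this step lies inside that span. Between B3LYP/def2-SVP and B3LYP-D3(BJ)/def2-SVP the class's median move is small, 0.0 kcal/mol: on a next step of this class computed alike it is the allowance that counts: 0.5 kcal/mol around the barrier at B3LYP/def2-SVP with the median added, as in eight of ten or more of these steps. For this step too the sum came within the allowance: 37.1 kcal/mol, 0.0 kcal/mol from its barrier at B3LYP-D3(BJ)/def2-SVP.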